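A: How far along the path is the saddle point of this step, and how high does it stand?

B: Draw the step for me.

A: Here it is: `C[N+:7](=[CH2:5])[CH-:3]/[CH:2]=[C:9](/C(F)F)[CH3:8]>>C[N:7]([CH3:5])/[CH:3]=[CH:2]\[C:9](C(F)F)=[CH2:8]`

B: And its name?

A: As drawn, from left to right, this step is a [1,6] shift of hydrogen from a methyl group, cis to the dipole on the far carbon of the vinyl group, to the methylene end of a vinyl azomethine ylide, giving an N-methyl-1-aminodiene.

B: Which bonds have to change?

A: Read the labels. H8 leaves C8 and goes to C5, so H8-C8 breaks and H8-C5 forms. Along the chain between them, C8-C9 rises to a double bond, C9-C2 drops to a single bond, C2-C3 rises to a double bond and N7-C5 drops to a single bond.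

B: What sits on the reacting atoms?

A: C8 is a methyl carbon on C9, and C9 also bears the difluoromethyl group. C5 is a methylene end on N7, which also bears a methyl group. The drawing puts the formal positive charge on N7 and the formal negative charge on C3; the product carries neither.

B: Then the questions are these. Does the hydrogen sit nearer C8 or C5 at the saddle point? Has one of its two bonds come further than the other? What charge does it carry across? Does the path pause anywhere?

A: Take the distances. The hydrogen starts with an H8-C8 distance of 1.11 Å at the reactant end of the path and finishes with an H8-C5 distance of 1.11 Å at the product end of the path. The optimised saddle point has H8-C5 at 1.51 Å and H8-C8 at 1.28 Å at the transition state.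

B: How far has each bond come?

A: Here by bond order is meant the Wiberg bond order in the IAO basis, by charge the IAO charge, at B3LYP-D3(BJ)/def2-SVP. The saddle point has a bond order of 0.57 for H8-C8 at the transition state and a bond order of 0.36 for H8-C5. H8-C8 stands at 37% of its change in bond order, and H8-C5 stands at 35% of its change in bond order. At the transition state, H8-C8 and H8-C5 are about equally far along.

B: And the chain between them?

A: It shows a bond order of 1.27 for C8-C9 at the transition state and a bond order of 1.43 for C2-C3. Beside these stand a bond order of 1.42 for C9-C2 and a bond order of 1.25 for N7-C5.

B: The charge on the travelling hydrogen?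

A: The calculation has 0.13 e on H8 at the reactant end of the path and 0.13 e on H8 at the transition state.

B: Where does that place the saddle point, and what of a pause?

A: This is an early transition state, and the path has a single stage.

B: Now the height.

A: For what comes next, the level is ωB97M-V/def2-TZVP//B3LYP-D3(BJ)/def2-SVP in the gas phase, the energies are given in electronic energy and a barrier is counted from the reactant at its lowest located minimum, unless something else is named. In the calculation, with the saddle point and the minima on both sides kept as optimised at B3LYP-D3(BJ)/def2-SVP, the barrier in electronic energy above the reactant at its lowest located minimum in the gas phase comes to 7.0 kcal/mol at B3LYP-D3(BJ)/def2-SVP, 7.2 kcal/mol at M06-2X/6-31G(d), 7.3 kcal/mol at PBE0-D3(BJ)/def2-TZVP, 8.2 kcal/mol at ωB97X-D/def2-TZVP and 8.4 kcal/mol at ωB97M-V/def2-TZVP.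

B: What does a continuum medium do to that height?

A: At B3LYP-D3(BJ)/def2-SVP, in electronic energy, the SMD (solvation model based on density) continuum model of acetonitrile in place of the gas phase raises the barrier, counted from the reactant at its lowest located minimum, by 1.5 kcal/mol. Likewise, at B3LYP-D3(BJ)/def2-SVP, in electronic energy, the SMD (solvation model based on density) continuum model of toluene in place of the gas phase moves the barrier, counted from the reactant at its lowest located minimum, by 0.6 kcal/mol: the two values count as about the same.

B: Where does the step end?

A: It ends with a -21.9 kcal/mol reaction energy between the reactant and the product, each at its lowest located minimum, in electronic energy at ωB97M-V/def2-TZVP//B3LYP-D3(BJ)/def2-SVP in the gas phase.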